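How do I read this step between a bromofuran and a fluoroquinone, and what margin do I keep on a further step of its kind?

Start with the groups at the reacting atoms in the reaction as drawn, `Br[c:3]1o[cH:8][cH:9][cH:2]1.O=C1C=C(F)C(=O)[CH:4]=[CH:7]1>>O=C1C=C(F)C(=O)[C@@H:4]2[C@:3]3(Br)O[C@@H:8]([CH:9]=[CH:2]3)[C@H:7]12`. On the left stand two molecules. The furan ring has bromine on C3, and C3 is bonded to the ring oxygen; C8, the other carbon bonded to that oxygen, carries a hydrogen. In the quinone, C4 and C7 each carry one hydrogen, and each is bonded to a carbonyl carbon. The carbonyl carbon bonded to C4 has the fluorine-bearing ring carbon as its other ring neighbour, while the carbonyl carbon bonded to C7 has a ring carbon with a hydrogen.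

The step drawn here, read from left to right, is a Diels-Alder reaction.

The diene part is the run of furan carbons C3, C2, C9 and C8, with C3-C2 and C9-C8 drawn double and C2-C9 drawn single. Its partner is the double bond C4-C7 of the quinone. On the product side two bonds are new: C3-C4 forms, and C8-C7 forms. No bond breaks outright as drawn. C3-C2 drops to a single bond, C9-C8 drops to a single bond, and C4-C7 drops to a single bond, while C2-C9 rises to a double bond. The product is a single molecule: a six-membered carbon ring of C3, C2, C9, C8, C7 and C4, bridged by the oxygen between C3 and C8 and fused along C4-C7 to the dione ring. C3 has bromine, the oxygen, C2 and C4 as its four neighbours.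

By reaction energy is meant the difference between the separate, relaxed molecules of the two sides; the two levels differ in how the energy is computed, not in the structures: the geometries are those of B3LYP-D3(BJ)/def2-SVP; the comparison is of electronic energies in the gas phase. This step's reaction energy is 3.0 kcal/mol at B3LYP/def2-SVP and -7.6 kcal/mol at B3LYP-D3(BJ)/def2-SVP, a shift of -10.6 kcal/mol; the reaction energy's sign turns between the two levels. For this class (4,069 counted steps), the median shift is -9.3 kcal/mol and eight of ten fall between -11.3 kcal/mol and -7.7 kcal/mol; this step, one of those counted, lies inside that span. On a further step of the class, take 9.3 kcal/mol off its reaction energy at B3LYP/def2-SVP to estimate the one at B3LYP-D3(BJ)/def2-SVP; 2.0 kcal/mol is the margin, that span's farthest reach from its median; the margin is on the shift between the two levels alone, not on how accurate either level is. On this step: 3.0 kcal/mol less 9.3 kcal/mol gives -6.3 kcal/mol; at B3LYP-D3(BJ)/def2-SVP the calculation gives -7.6 kcal/mol; the two values lie 1.3 kcal/mol apart, inside the margin.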